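`C=CC[N:1]=[N+:2]=[N-:5].C[C:9](CO)=[CH2:3]`

Five atoms make up the ring in which the bonds change: N1, N2 and N5 of `C=CC[N:1]=[N+:2]=[N-:5]`, and C3 and C9 of `C[C:9](CO)=[CH2:3]`. N1 carries the allyl group and N5 is the terminal nitrogen. C9 carries the methyl and the hydroxymethyl group, and C3 is the methylene end. Each of the two nitrogen ends has to bond to one of the two carbon ends, and there are two ways of pairing them.

One pairing is `C=CC[N:1]=[N+:2]=[N-:5].C[C:9](CO)=[CH2:3]>>C=CC[N:1]1[N:2]=[N:5][C@@:9](C)(CO)[CH2:3]1`. Here N1-C3 and N5-C9 form. In the product, `C=CC[N:1]1[CH2:3][C@:9](C)(CO)[N:5]=[N:2]1`, C9 sits between N5 and C3. Note to self: this one goes by the name substituted carbon at terminal nitrogen path.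

The other pairing is `C=CC[N:1]=[N+:2]=[N-:5].C[C:9](CO)=[CH2:3]>>C=CC[N:1]1[N:2]=[N:5][CH2:3][C@:9]1(C)CO`. Here N1-C9 and N5-C3 form. In the product, `C=CC[N:1]1[N:2]=[N:5][CH2:3][C@:9]1(C)CO`, C9 sits between N1 and C3. This one is the substituted carbon at substituted nitrogen path.

The drawings share a good deal. N1-N2 drops to a single bond on either path, and C3-C9 drops to a single bond too. The allyl double bond stays outside the ring, and the hydroxymethyl group stays on C9 on both sides of the arrow. What differs is only which carbon meets which nitrogen.

Open questions to work through: how long are the forming bonds at each transition state, and how far have they come? Do the two new bonds on a path keep pace with each other? How high is each barrier, and is there a gap worth naming between the paths? How do the two products compare in reaction energy?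

Start with the substituted carbon at terminal nitrogen path. What are the two forming bonds doing at its saddle point? N5-C9 at the transition state of the substituted carbon at terminal nitrogen path, 2.21 Å, is longer than N1-C3, 2.15 Å. Lengths alone give no sense of progress, and for that I need a yardstick: the bond orders are of Wiberg's kind, in the IAO basis, at B3LYP-D3(BJ)/def2-SVP. On that scale, the two forming bonds have made 33% of their change in bond order on average at the transition state of the substituted carbon at terminal nitrogen path.

Next comes the substituted carbon at substituted nitrogen path, with the nitrogen partners of C3 and C9 swapped. N1-C9 at the transition state of the substituted carbon at substituted nitrogen path, 2.17 Å, is longer than N5-C3, 2.13 Å. Turning to bond orders, the two forming bonds have made 34% of their change in bond order on average at the transition state of the substituted carbon at substituted nitrogen path.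

With both geometries in hand, the question is how high these two saddle points sit. Here the level is ωB97M-V/def2-TZVP//B3LYP-D3(BJ)/def2-SVP in the gas phase, energies are told in electronic energy and a barrier is measured from the separated molecules, save where something else is named. The barrier in electronic energy above the separated molecules at ωB97M-V/def2-TZVP//B3LYP-D3(BJ)/def2-SVP in the gas phase on the substituted carbon at terminal nitrogen path, 19.8 kcal/mol, and that on the substituted carbon at substituted nitrogen path, 20.1 kcal/mol, are about the same. Written as a gap, the barrier in electronic energy above the separated molecules at ωB97M-V/def2-TZVP//B3LYP-D3(BJ)/def2-SVP in the gas phase of the substituted carbon at substituted nitrogen path and that of the substituted carbon at terminal nitrogen path lie 0.3 kcal/mol apart, which counts as about the same. On the fork itself, the substituted carbon at terminal nitrogen path and the substituted carbon at substituted nitrogen path lie too close to name a winner.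

What sets the two transition states apart, then? Take the questions one at a time, beginning with the average progress of the forming bonds. The mean share of their change in bond order that the two forming bonds have made at the transition state of the substituted carbon at terminal nitrogen path, 33%, and that at the transition state of the substituted carbon at substituted nitrogen path, 34%, are about the same. Do the two new bonds on each path keep pace with each other? The synchronicity at the transition state of the substituted carbon at substituted nitrogen path, 0.90, is smaller than that at the transition state of the substituted carbon at terminal nitrogen path, 1.00. Where do the saddle points stand along their paths? The transition state is early in both paths.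

Now the two products, the ring with C9 on N5 and the ring with C9 on N1. The reaction energy in electronic energy between the separate, relaxed molecules of the two sides at ωB97M-V/def2-TZVP//B3LYP-D3(BJ)/def2-SVP in the gas phase on the substituted carbon at terminal nitrogen path, -34.9 kcal/mol, is lower than that on the substituted carbon at substituted nitrogen path, -33.3 kcal/mol.

Finally, the pair of barriers at the level of the geometries: the barrier in electronic energy above the separated molecules at B3LYP-D3(BJ)/def2-SVP in the gas phase on the substituted carbon at terminal nitrogen path, 11.5 kcal/mol, and that on the substituted carbon at substituted nitrogen path, 12.5 kcal/mol, are about the same.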